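The bonds to make in `[C@]1([C@H](O[C@@H](n2c(=O)[nH]c(cc2)=O)[C@@H]1O)CO)(O)C[C:6]#[CH:1].[N:4](C1CCCCC1)=[N+:8]=[N-:2]>>c1([nH]c(ccn1[C@@H]1O[C@H](CO)[C@]([C@H]1O)(C[c:6]1[n:2][n:8][n:4]([cH:1]1)C1CCCCC1)O)=O)=O` are C1-N4 and C6-N2.

The drawing shows a cycloaddition of an azide to a terminal alkyne that gives the 1,4-triazole.

What has to break? In the drawing, nothing breaks outright. C1-C6 is a triple bond in the substrate, and N4-N8 and N8-N2 form the chain of the azide. In the product all three remain between the same atoms, and the ring closes through C1, N4, N8, N2 and C6 in that circuit. The new ring has five members.

What sits on the reacting atoms? C1 carries only a hydrogen. C6 carries a methylene group, and that methylene group is joined to a ring carbon that also bears a hydroxyl group. In the azide, N4 carries the cyclohexyl ring, N8 has a formal positive charge, and N2 is the terminal nitrogen with a formal negative charge. The product keeps each of these groups on its atom: the hydrogen on C1, the methylene group on C6, the cyclohexyl ring on N4. One new bond therefore joins the carbon with the hydrogen to the nitrogen with the ring, and the other joins the carbon with the methylene group to the bare terminal nitrogen. The source of geometries and energies is OrbMol v2, which is a neural network potential. The potential was trained to match ωB97M-V with def2-TZVPD. A small network trained on related steps at the potential's target DFT level corrected both geometries and energies.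

Do the new contacts have equal length at the saddle point, or is one of them tighter? C1-N4 in the transition structure, 2.10 Å, is shorter than C6-N2, 2.17 Å. For scale, the product side has C1-N4 of length 1.35 Å at the path's product end and a C6-N2 distance of 1.36 Å at the end of the path.

How much bonding do those contacts carry? For what comes next, GFN2-xTB provided both the charges and the Wiberg bond orders. The transition state has a bond order of 0.27 for C1-N4 at the transition state and a bond order of 0.26 for C6-N2.

And what of the bonds inside each partner, the triple bond and the azide chain? The saddle point shows a bond order of 2.57 for C1-C6, a bond order of 1.48 for N4-N8 and a bond order of 2.08 for N8-N2.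

How high is the climb to this structure? Here barriers count from the isolated molecules, in gas-phase electronic energy. In the calculation, the step has a 20.5 kcal/mol barrier. The barrier comes from one initial conformer.

Where does the step come to rest in energy? The calculation shows a -74.1 kcal/mol reaction energy, between the separated, relaxed molecules of the two sides.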